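I start with what the forecaster had in hand. It could see the two structures, the bonds that change, the level and the medium. It could see no number from the calculation, neither an energy nor a length.

The step as drawn is `N1[C@@H:3]([C@@H:7]2O[CH2:9]2)[C@H:4]1[CH3:6]>>N([CH:3]1[CH2:9]O[CH2:7]1)[CH:4]=[CH2:6]`.

I read the left side first. The nitrogen closes a three-membered ring with C3 and C4. C4 carries a methyl group, C6, and H6 is one of its hydrogens. C3 carries C7, and C7 closes a three-membered ring with C9 and an oxygen. Now the right side. It has a four-membered ring of C3, C9, the oxygen and C7. The nitrogen stays on C3 and now bears a vinyl group made of C4 and C6. The former H6 sits on C7.

I list the changes. C7-C9 breaks, C4-C3 breaks and C6-H6 breaks. C3-C9 forms and C7-H6 forms. C6-C4 rises to a double bond. I walk round the changing bonds: C6, H6, C7, C9, C3, C4, and back to C6. That is a ring of six atoms.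

Next, how the forecaster reasoned. The forecaster reasoned that such a coupled reorganization would demand a transition state with several bonds partly made. The forecaster argued that the hydrogen would have to travel from C6 to C7 while C7 was losing C9. It reasoned that C9 would have to migrate to C3 while C3 was losing C4. The forecaster thought that nothing in the structure would stabilize this electron reorganization. It argued that no conjugating group would be there to help. The forecaster inferred its figure for the barrier from these demands.

For the geometry, it expected the hydrogen transfer to be roughly midway, with C6-H6 clearly stretched. It expected C7-C9 to be broken in large part and yet unreleased. The forecaster reasoned that the exothermicity would be offset by the need to coordinate so many motions. The forecaster concluded that the transition state would be central.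

Now the energies. What follows is electronic energy at ωB97M-V/def2-TZVP on geometries from B3LYP-D3(BJ)/def2-SVP in the gas phase wherever nothing else is named, with each barrier counted from the minimum at the reactant end of the path. I settle the overall balance: the calculation gives a -5.2 kcal/mol reaction energy in electronic energy between the minima at the two ends of the path at ωB97M-V/def2-TZVP//B3LYP-D3(BJ)/def2-SVP in the gas phase. Then the climb. The step has to cross a barrier of 97.5 kcal/mol in electronic energy above the minimum at the reactant end of the path at ωB97M-V/def2-TZVP//B3LYP-D3(BJ)/def2-SVP in the gas phase. The blind forecast of 68.0 kcal/mol for the barrier in electronic energy above the minimum at the reactant end of the path at ωB97M-V/def2-TZVP//B3LYP-D3(BJ)/def2-SVP in the gas phase lies 29.5 kcal/mol under the calculated value.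

I turn to the migrating hydrogen. The optimised structures have C6-H6 at 1.10 Å at the reactant end of the path, then C6-H6 at 1.18 Å at the transition state. The forecast of 1.35 Å for C6-H6 is 0.17 Å longer than the calculated value.

On to the ring with the oxygen. I find C7-C9 at 1.47 Å at the reactant end of the path, then C7-C9 at 1.80 Å at the transition state. The forecast of 2.05 Å for C7-C9 is 0.25 Å longer than the calculated value.

The ring with the nitrogen is my next stop. Its carbon-carbon bond has C4-C3 at 1.49 Å at the reactant end of the path, then C4-C3 at 1.90 Å at the transition state. Setting the two ring bonds side by side, C4-C3 at the transition state, 1.90 Å, is longer than C7-C9, 1.80 Å.

I still owe the two forming bonds. The saddle point has C3-C9 at 1.90 Å at the transition state and C7-H6 at 1.82 Å. The far end has C3-C9 at 1.54 Å at the product end of the path and C7-H6 at 1.11 Å.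

Lengths done, I move to bond orders. Bond orders are Wiberg bond orders in the IAO basis and charges are IAO charges, at B3LYP-D3(BJ)/def2-SVP. I begin with the two ring bonds: the bond order of C4-C3 at the transition state, 0.47, and that of C7-C9, 0.44, are about the same. Now the bond that gives up the hydrogen: the bond order of C4-C3 at the transition state, 0.47, is smaller than that of C6-H6, 0.77. For the forming pair, the bond order of C3-C9 at the transition state, 0.46, is larger than that of C7-H6, 0.17. One bond remains, and the vinyl pair shows a bond order of 1.18 for C6-C4 at the transition state.

I check the charges on the two carbons of the opening ring bond. The calculation assigns a charge of 0.06 e on C7 at the reactant end of the path, then a charge of -0.06 e on C7 at the transition state. Its partner has a charge of -0.07 e on C9 at the reactant end of the path, then a charge of 0.02 e on C9 at the transition state.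

How far has each bond come? C6-H6 stands at 20% of its change in bond order, and C7-H6 stands at 18% of its change in bond order. C4-C3 stands at 52% of its change in bond order, and C7-C9 stands at 56% of its change in bond order. For the carbon-carbon bond being made, C3-C9 stands at 47% of its change in bond order. Along the path the bonds change in one stage. The several forming and breaking bonds have made 38% of their change in bond order on average at the transition state. The blind forecast that the transition state would be central does not hold: the transition state is early.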